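The bonds to be made and broken carry their labels in `O=[C:7](O)[CH2:4][CH2:1][O:8]O>>[CH2:1]=[CH2:4].O=[C:7](O)[O:8]O`. In this step, as in every member of its class, a carbon-oxygen bond forms, a carbon-carbon bond breaks, a carbon-oxygen bond breaks and a carbon-carbon single bond becomes a double bond; the members are steps that start from one molecule, all from two public data sets and recomputed here. For the class it counts which bonds change and which of them share an atom, nothing else in the molecule; no member has more than 10 non-hydrogen atoms.

What is the starting molecule? It is an open chain with a carboxylic acid group at one end and a hydroperoxy group at the other, joined by two methylene groups, C4 and C1.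

What sits at the reacting atoms? C7 is the carboxyl carbon: it bears a carbonyl oxygen and a hydroxyl group, and it is bonded to C4. C4 and C1 each carry two hydrogens, and C1 is bonded to O8. O8 is the inner oxygen of the hydroperoxy group.

Which bonds change between these atoms? C7-O8 forms. C4-C7 breaks, and C1-O8 breaks. C1-C4 rises to a double bond. At the saddle point the reacting atoms C1, C4, C7 and O8 form a ring of four atoms.

What comes out? Two molecules. One is ethene, `[CH2:1]=[CH2:4]`, whose double bond C1-C4 is new. In the other, `O=[C:7](O)[O:8]O`, the new bond C7-O8 places the hydroperoxy group on the carboxyl carbon: C7 now bears a carbonyl oxygen, a hydroxyl group and that hydroperoxy group.

Both barriers count from the minimum at the reactant end of the path, at B3LYP-D3(BJ)/def2-SVP in the gas phase, with geometries and harmonic frequencies of that level; in this class one molecule passes through the saddle point. The energy that vibrations keep at absolute zero, the zero-point energy, differs between starting point and saddle point: that difference is added to the electronic barrier. The electronic barrier of this step, 70.4 kcal/mol, becomes 67.0 kcal/mol with zero-point energy: the correction amounts to -3.4 kcal/mol.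

325 steps of the class are counted: their median correction is -3.1 kcal/mol, and four of five run from -4.3 kcal/mol to -2.0 kcal/mol; this step's correction lies inside that range. The rule to carry over: electronic barrier less 3.1 kcal/mol gives the barrier with zero-point energy, within 1.2 kcal/mol for at least four in five counted steps. Here: 67.3 kcal/mol with the median correction, 67.0 kcal/mol by the calculation: 0.3 kcal/mol apart, inside the margin.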